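What does the calculation say about the barrier of this step, and what do I allow for on the next one like it?

Let us begin with the drawing: `O1[C@@H:7]([CH3:1])[C@H:8]1[CH3:6]>>O([CH:7]=[CH2:1])[CH:8]=[CH2:6].[H][H]`. A methyl group sits on each ring carbon of the oxirane, with C1 attached to C7 and C6 attached to C8. Besides its methyl group, each of C7 and C8 bears the ring oxygen, one hydrogen and the other ring carbon. Steps of two public data sets, computed anew, with the same pattern of forming, breaking and order-changing bonds between the same elements make up its class.

Now look at the reactant as a whole. It is a neutral molecule with a three-membered ring made of one oxygen and two carbons, and both ring carbons are stereocentres as drawn. The ring has no substituents other than the two methyl groups. The step involves one hydrogen on each methyl group: H1 on C1 and H6 on C6. The other two hydrogens of each methyl group stay where they are.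

Three bonds break in this step: C1-H1, C6-H6 and the ring bond C7-C8. One bond forms, H1-H6, and that gives the second product, molecular hydrogen. C1-C7 rises to a double bond, and C8-C6 rises to a double bond. At the saddle point, the reacting atoms H1, C1, C7, C8, C6 and H6 form a ring of six atoms. The two carbon-oxygen bonds appear on both sides of the drawing and are absent from the list of changes. The other product is divinyl ether: the three-membered ring is gone, and the oxygen now links two vinyl groups, each ending in a methylene carbon.

Geometries from B3LYP-D3(BJ)/def2-SVP; on them electronic energies in the gas phase, barriers from the minimum at the reactant end of the path. At B3LYP/def2-SVP this step's barrier is 77.6 kcal/mol, at B3LYP-D3(BJ)/def2-SVP 75.8 kcal/mol: a move by -1.8 kcal/mol. Over 35 steps of the class, computed alike, that change has a median of -1.8 kcal/mol; its middle eight tenths run from -2.5 kcal/mol to -1.2 kcal/mol: this step lies inside that span. What to allow for on a next step of this class computed alike: 0.7 kcal/mol around the barrier at B3LYP/def2-SVP with the class's median added, as in eight of ten or more of these steps. On this step itself 77.6 kcal/mol with the median added gives 75.8 kcal/mol, 0.0 kcal/mol from the 75.8 kcal/mol at B3LYP-D3(BJ)/def2-SVP: within that allowance; taken as it is, the barrier at B3LYP/def2-SVP misses that at B3LYP-D3(BJ)/def2-SVP by 1.8 kcal/mol; this step is itself among the 35 steps counted.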